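`C[Si](C)(C)Cc1cc[c:4]([N+:2]#[C-:9])cc1`

Let's begin with the bonds, class: C4-C9 forms and C4-N2 breaks, and those are the only two bonds on our list. Here is the starting structure with its labels: `C[Si](C)(C)Cc1cc[c:4]([N+:2]#[C-:9])cc1`. What do you see in it? You see a six-membered benzene ring. Ring carbon C4 carries N2, and N2 is joined by a triple bond to C9, the terminal carbon of the group. As drawn, N2 bears a positive formal charge and C9 a negative one. Opposite C4 on the ring sits a methylene group, and that methylene is attached to a silicon atom holding three methyl groups.

Now the other side: `C[Si](C)(C)Cc1cc[c:4]([C:9]#[N:2])cc1`. What is different at C4? Here C4 carries C9, and C9 holds N2 through a triple bond, with N2 at the terminus. Both formal charges are gone from the drawing. Count the atoms and you find the same set in both structures, connected differently. The ring, the methylene and the silicon group are drawn the same on both sides. So the group has swapped which of its two atoms is attached to the ring.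

As drawn, from left to right, this step is a rearrangement of an isocyanide to a nitrile.

What do we want to find out? Where on the path does the transition state lie? How high is it? And at what stage does each of the two bonds reach the midpoint of its change? Keep those questions with you as we walk from the reactant end to the product end.

Two conventions for the whole case. First, what follows is electronic energy at B3LYP-D3(BJ)/def2-SVP in the gas phase wherever nothing else is named, with each barrier counted from the minimum at the reactant end of the path. Second, bond orders are Wiberg bond orders in the IAO basis.

Take a point near the start of the stretch and look at the two distances at C4, one to C9 and one to N2. At 2% of the stretch of the path in which the bonds change the electronic energy at B3LYP-D3(BJ)/def2-SVP in the gas phase is 19.6 kcal/mol above the minimum at the reactant end of the path, with C4-C9 at 2.29 Å (bond order 0.05), C4-N2 at 1.43 Å (0.97).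

Now the midpoints, one bond at a time. C4-C9 reaches half of its change at 53% of the stretch of the path in which the bonds change. C4-N2 reaches half of its change at 57% of that stretch.

Next, the top of the path: where does the transition state lie? The transition state lies at 64% of that stretch. Judged by how far the bond changes have come, the transition state is late. How many stages does the path have? The path has a single stage.

And how high is that top? The calculation finds a barrier of 41.8 kcal/mol in electronic energy above the minimum at the reactant end of the path at B3LYP-D3(BJ)/def2-SVP in the gas phase. Right beside it stands a barrier of 36.9 kcal/mol in electronic energy above the minimum at the reactant end of the path at ωB97M-V/def2-TZVP//B3LYP-D3(BJ)/def2-SVP in the gas phase.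

Now step beyond the transition state and look at the same two distances at C4 once again. At 74% of the stretch of the path in which the bonds change the electronic energy at B3LYP-D3(BJ)/def2-SVP in the gas phase is 40.1 kcal/mol above the minimum at the reactant end of the path, with C4-C9 at 1.58 Å (bond order 0.81), C4-N2 at 1.93 Å (0.28). The point at 74% of that stretch is not the path's end: its energy stands 59.8 kcal/mol above the minimum at the product end of the path. The step as a whole has a -19.7 kcal/mol reaction energy in electronic energy between the minima at the two ends of the path at B3LYP-D3(BJ)/def2-SVP in the gas phase.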